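The question: in the step `N[C:7](=O)/[C:9](=[CH:4]/O)[NH2:2]>>N[C:7](=O)[CH:4](O)[C-:9]=[NH2+:2]`, which bonds are made and broken, and what barrier does the calculation assign to it? C7-C4 has to form and C7-C9 has to break. What is called its class here: steps of two public data sets, computed anew, whose bonds form, break and change in order between the same elements and in the same pattern as this one's.

The reactant `N[C:7](=O)/[C:9]([NH2:2])=[CH:4]/O` is a neutral, open-chain alkene whose double bond joins C9 to C4. Beyond that double bond, C9 carries two groups: an amino group, whose nitrogen is N2, and a carboxamide group, attached through its carbonyl carbon C7. C4 carries one hydrogen and a hydroxyl group. C7 carries a carbonyl oxygen and an amino group of its own, and these two stay on C7 from one side of the reaction to the other. The hydroxyl group and the hydrogen likewise stay on C4, and the two hydrogens on N2 stay on N2.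

The step therefore carries the carboxamide group from one alkene carbon to its neighbour, and C7 is the atom that changes partners, from C9 to C4. At the saddle point the reacting atoms C7, C4 and C9 form a three-membered ring, and C9-N2 lies outside that ring.

In the product `N[C:7](=O)[CH:4](O)[C-:9]=[NH2+:2]`, the new bond C7-C4 makes C4 a carbon with four substituents: C7, C9, the hydroxyl group and the hydrogen. C9-C4 drops to a single bond, and C9-N2 rises to a double bond. C9 now bears just two neighbours, C4 and N2, and a formal negative charge, while N2 bears a formal positive charge.

Barriers from the minimum at the reactant end of the path, in electronic energy, in the gas phase, on geometries optimised at B3LYP-D3(BJ)/def2-SVP. From B3LYP/def2-SVP to B3LYP-D3(BJ)/def2-SVP this step's barrier goes from 60.6 kcal/mol to 60.6 kcal/mol: by 0.0 kcal/mol. In its class, 116 steps computed alike, the same change comes to -0.1 kcal/mol in the median and to between -0.6 kcal/mol and +0.3 kcal/mol in eight of ten: this step lies inside that span. Between B3LYP/def2-SVP and B3LYP-D3(BJ)/def2-SVP the class's median move is small, -0.1 kcal/mol: on a next step of this class computed alike it is the allowance that counts: 0.5 kcal/mol around the barrier at B3LYP/def2-SVP with the median added, as in eight of ten or more of these steps. For this step too the sum came within the allowance: 60.5 kcal/mol, 0.1 kcal/mol from its barrier at B3LYP-D3(BJ)/def2-SVP; with nothing added the two barriers lie 0.0 kcal/mol apart; this step is one of the 116 steps counted.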